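The drawing is the place to begin: `C[C@H]1[C@@H](S(C)(=O)=O)[C@@H:6]2[C:1](=O)[O:3][C@H:8]1[CH:9]=[CH:5]2>>O=[C:1]=[O:3].C[C@H]1[C@@H](S(C)(=O)=O)[CH:6]=[CH:5][CH:9]=[CH:8]1`. C6 carries the carbonyl carbon C1 and stands next to the ring carbon that bears the methylsulfonyl group. C8 carries the ring oxygen O3 and stands next to the ring carbon that bears the methyl group. C5 and C9 are the two alkene carbons between C6 and C8.

As drawn, from left to right, this step is a retro-Diels-Alder loss of carbon dioxide from the bicyclic adduct of a 2-pyrone and an alkene.

Two bonds break, C6-C1 and C8-O3. C6-C5 and C9-C8 each rise to a double bond, C5-C9 drops to a single bond, and O3-C1 rises to a double bond. C1 and O3 leave with the carbonyl oxygen as carbon dioxide. What remains is a six-membered carbon ring with two double bonds.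

The forecaster reasoned that losing so stable a linear molecule should keep the climb easy. The forecaster judged the bridge bonds to be primed for breaking in the bicyclic skeleton. The forecaster expected the same stable molecule to pay for the trade of two sigma bonds for two pi bonds, so that the step should release energy overall.

Now to the energies. The setting, unless another is named: electronic energy, ωB97M-V/def2-TZVP//B3LYP-D3(BJ)/def2-SVP, the gas phase, with a barrier measured from the reactant at its lowest located minimum.

In the calculation the saddle point sits at a 38.3 kcal/mol barrier above the reactant at its lowest located minimum, in electronic energy at ωB97M-V/def2-TZVP//B3LYP-D3(BJ)/def2-SVP in the gas phase. The blind forecast of 32.0 kcal/mol for the barrier in electronic energy above the reactant at its lowest located minimum at ωB97M-V/def2-TZVP//B3LYP-D3(BJ)/def2-SVP in the gas phase was 6.3 kcal/mol too low.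

Zero-point energy is the next term to bring in, and it leaves a 35.7 kcal/mol barrier above the reactant at its lowest located minimum, in electronic energy with zero-point energy at ωB97M-V/def2-TZVP//B3LYP-D3(BJ)/def2-SVP in the gas phase. The enthalpy of activation is the difference in heat content between the saddle point and the reactant, with the motions of the molecule at temperature counted in. For this step the figure is a 36.1 kcal/mol barrier above the reactant at its lowest located minimum, in enthalpy at ωB97M-V/def2-TZVP//B3LYP-D3(BJ)/def2-SVP in the gas phase. Free energy stands at a 35.2 kcal/mol barrier above the reactant at its lowest located minimum, in free energy (harmonic, 1 atm) at ωB97M-V/def2-TZVP//B3LYP-D3(BJ)/def2-SVP in the gas phase. The treatment of low modes brings a 35.3 kcal/mol barrier above the reactant at its lowest located minimum, in free energy (low modes after Grimme, 1 atm) at ωB97M-V/def2-TZVP//B3LYP-D3(BJ)/def2-SVP in the gas phase. With the standard state moved, the harmonic treatment stands at a 35.2 kcal/mol barrier above the reactant at its lowest located minimum, in free energy (harmonic, 1 M) at ωB97M-V/def2-TZVP//B3LYP-D3(BJ)/def2-SVP in the gas phase, and the treatment of low modes at a 35.3 kcal/mol barrier above the reactant at its lowest located minimum, in free energy (low modes after Grimme, 1 M) at ωB97M-V/def2-TZVP//B3LYP-D3(BJ)/def2-SVP in the gas phase.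

Where does the count start? So far every barrier has been counted from the reactant at its lowest located minimum. Counted from the path's own end, the step shows a 38.3 kcal/mol barrier above the minimum at the reactant end of the path, in electronic energy at ωB97M-V/def2-TZVP//B3LYP-D3(BJ)/def2-SVP in the gas phase.

Where does the step lead? The path ends with a reaction energy of -5.2 kcal/mol between the minima at the two ends of the path, in electronic energy at ωB97M-V/def2-TZVP//B3LYP-D3(BJ)/def2-SVP in the gas phase. A second figure is a reaction energy of -8.4 kcal/mol between the minima at the two ends of the path, in electronic energy at B3LYP-D3(BJ)/def2-SVP in the gas phase. Full separation brings a reaction energy of -2.5 kcal/mol between the separate, relaxed molecules of the two sides, in electronic energy at ωB97M-V/def2-TZVP//B3LYP-D3(BJ)/def2-SVP in the gas phase. For the overall energy of the step, the blind forecast of -17.0 kcal/mol for the reaction energy in electronic energy between the separate, relaxed molecules of the two sides at ωB97M-V/def2-TZVP//B3LYP-D3(BJ)/def2-SVP in the gas phase was 14.5 kcal/mol too low.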